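`C[Si](C)(C)[C@H:8]1[C:4](=O)[CH:7]=[C:2]1CC#N>>C[Si](C)(C)/[CH:8]=[C:2](\CC#N)[CH:7]=[C:4]=O`

`COC[C:2]1=[CH:7][C:4](=O)[C@@H:8]1[Si](C)(C)C>>COC/[C:2]([CH:7]=[C:4]=O)=[CH:8]\[Si](C)(C)C`

The two reactions drawn here belong to one class: read from left to right, each is an electrocyclic ring opening of a cyclobutenone to a vinylketene.

The cyanomethyl member and the methoxymethyl member start from the same core: a four-membered carbon ring that holds a ketone, one ring double bond and a trimethylsilyl group on the ring carbon beside the ketone. By the labels, C4 is the carbonyl carbon, C7 is the ring carbon with one hydrogen, C2 is its double-bond partner, and C8 carries the silyl group and one hydrogen. In both members C4-C8 breaks, and that opens the ring. C4-C7 rises to a double bond. C2-C8 rises to a double bond. C7-C2 drops to a single bond. The carbonyl oxygen stays on C4.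

The one group that changes sits on C2: cyanomethyl in the cyanomethyl member, methoxymethyl in the methoxymethyl member. C2 belongs to the ring double bond of the reactant and to the new double bond of the product, and it is bonded to C8, one end of the bond that breaks. In each group, a methylene joins C2 to the cyano group or to the methoxy oxygen. Each product is an open-chain vinylketene, with the ketene at C7 and C4 and the silyl group on C8.

Electronic energy and the level B3LYP-D3(BJ)/def2-SVP hold for every barrier here; each structure is the one optimised in the gas phase, and the solvent model is laid on it by a single point; a gap is called only where it is larger than 1.0 kcal/mol; both members' barriers are counted from the reactant at its lowest located minimum.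

The barriers in the gas phase are 25.2 kcal/mol for the cyanomethyl member and 26.0 kcal/mol for the methoxymethyl member: 0.8 kcal/mol apart, and so too close to call.

For the cyanomethyl member the barrier in a conductor-like polarizable continuum model of acetonitrile is 26.5 kcal/mol, for the methoxymethyl member it is 27.6 kcal/mol, a gap of 1.1 kcal/mol with the cyanomethyl member as the lower.

Going from the gas phase to the conductor-like model of acetonitrile, the barrier of the cyanomethyl member moves by +1.3 kcal/mol, that of the methoxymethyl member by +1.6 kcal/mol; the gap, the methoxymethyl member's barrier less the cyanomethyl member's, goes from +0.8 kcal/mol to +1.1 kcal/mol: a move of 0.3 kcal/mol.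

Taking the counted pairs of the class together, 350 pairs of 307 reactions, a barrier's move has a median size of 1.4 kcal/mol, a gap's move one of 0.4 kcal/mol, and eight of ten gaps move by no more than 0.7 kcal/mol; the order that is called in the gas phase, in 237 pairs, stands in the conductor-like model of acetonitrile in 213, is turned round in none and is too close to call in 24; this pair is one of those counted.

If a further pair of this class is in question, the gap in the gas phase stands for the gap in the conductor-like model of acetonitrile, give or take 0.7 kcal/mol in eight cases of ten; a barrier by itself moves by 1.4 kcal/mol in the median, at least twice as far as a gap (0.4 kcal/mol); how true the continuum model is lies outside these numbers.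

Here the gap moves by 0.3 kcal/mol and so lies within the 0.7 kcal/mol that eight of ten keep; in the gas phase the two are too close to call; in the conductor-like model of acetonitrile the cyanomethyl member has the lower barrier.

How often such an estimate holds was counted on some computed cases of the class; for further cases it may hold less often.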